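The bonds to be made and broken are read from the drawing: `COC(OC)[C@:2]1([O:8][C:4](SC)=[S:6])CC[CH2:9]1>>COC(OC)[C:2]1=[CH:9]CC1.CS[C:4](=[O:8])[SH:6]`. The step drawn here, read from left to right, is a Chugaev elimination.

H9-S6 is the new bond on the product side, and H9-C9 and C2-O8 are the two that are gone; H9 passes from C9 to S6. The reactant is a dithiocarbonate ester built on a four-membered carbon ring. O8 links the ring carbon C2 to C4, and C4 bears S6 as a thione sulfur along with a methylthio group. Besides O8 and its two ring bonds, C2 carries a dimethoxymethyl group. Its ring neighbour C9 is a methylene carbon, and H9 is one of the two hydrogens on it. The product side holds two separate molecules. One is a cyclobutene, in which C9-C2 rises to a double bond. The other is the methyl ester of a dithiocarbonic acid: O8-C4 rises to a double bond, which makes O8 a carbonyl oxygen, and C4-S6 drops to a single bond, which makes S6 a thiol sulfur on C4.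

A reaction energy is the difference between the separate, relaxed molecules of the two sides; the energies are electronic, in the gas phase; the two levels differ in how the energy is computed, not in the structures: the geometries are those of B3LYP-D3(BJ)/def2-SVP. At B3LYP-D3(BJ)/def2-SVP this step's reaction energy is 20.7 kcal/mol; at ωB97M-V/def2-TZVP it is 17.9 kcal/mol: the reaction energy shifts by -2.8 kcal/mol. Over 148 counted steps of this class, the shift has a median of -2.2 kcal/mol, eight of ten from -3.2 kcal/mol to -0.7 kcal/mol; this step is among those counted and lies inside that span. With a further step of this class in hand, take 2.2 kcal/mol off its reaction energy at B3LYP-D3(BJ)/def2-SVP to estimate the one at ωB97M-V/def2-TZVP, give or take 1.5 kcal/mol, that span's farthest reach from its median; what the margin covers is the shift's spread among the counted steps, not the error of either level. Worked on this step, 20.7 kcal/mol less 2.2 kcal/mol makes 18.5 kcal/mol; the value computed at ωB97M-V/def2-TZVP is 17.9 kcal/mol; the difference, 0.6 kcal/mol, is inside the margin.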